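Look at the two molecules as drawn, and at what sits next to the reacting atoms. The first is `O/[CH:8]=[N:3]/[CH3:9]`. Its C8 carries a hydroxyl group and is double-bonded to N3, and N3 carries a methyl group, C9, one of whose hydrogens is H9. The second is `N/[CH:5]=[CH:1]\N`, an alkene, C5 and C1, with an amino group on each carbon. The product is `N[CH:5]([CH2:1]N)[CH:8](O)[N:3]=[CH2:9]`.

Which bonds have to change? C8-C5 forms and H9-C1 forms, while C9-H9 breaks. C8-N3 drops to a single bond, C9-N3 rises to a double bond, and C1-C5 drops to a single bond. Count the atoms involved: C9, N3, C8, C5, C1 and H9. At the transition state they make a ring of six atoms.

What would you say with nothing but these drawings? The forecaster reasoned that the two amino groups make the alkene a nucleophilic partner, poorly suited to take up the hydrogen and the new carbon bond. It reasoned that the hydroxyl group and the nitrogen on C8 keep that carbon from being electrophilic, so that no match of polarity would help, but the premise is mistaken: the double-bonded nitrogen makes C8 electrophilic, and the hydroxyl group only tempers that. Removing a hydrogen from a methyl carbon was also expected to cost a good deal, so the barrier should be high. The forecaster thought the hydrogen would move with some proton character, so that C9-H9 should loosen before H9-C1 takes hold. With like amounts of bond change on both sides, the transition state should sit in the middle of the path. The forecaster judged that the bonds would not run so unevenly as to leave a plateau, so the path should have one stage.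

Now walk the path. Two conventions come with us: unless something else is named, an energy here is an electronic energy at B3LYP-D3(BJ)/def2-SVP in the gas phase, and a barrier is counted from the complex of the two partners; and by bond order is meant the Wiberg bond order in the IAO basis.

Start at the reactant end and look at the two contacts between the molecules and at the methyl hydrogen: 3% into the stretch of the path in which the bonds change, the electronic energy at B3LYP-D3(BJ)/def2-SVP in the gas phase stands at 32.2 kcal/mol above the complex of the two partners; H9-C1 is 2.24 Å long (bond order 0.02), C8-C5 is 2.32 Å long (0.10), C9-H9 is 1.10 Å long (0.93).

How high is the top? The calculation finds a 53.9 kcal/mol barrier in electronic energy above the complex of the two partners at B3LYP-D3(BJ)/def2-SVP in the gas phase, and beside it stands a 55.1 kcal/mol barrier in electronic energy above the complex of the two partners at ωB97M-V/def2-TZVP//B3LYP-D3(BJ)/def2-SVP in the gas phase. On the height, the blind forecast of 36.0 kcal/mol for the barrier in electronic energy above the complex of the two partners at B3LYP-D3(BJ)/def2-SVP in the gas phase lies 17.9 kcal/mol under the calculated value.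

Where does that top lie? The transition state comes at 59% of the stretch of the path in which the bonds change. The blind forecast that the transition state would be central holds: judged by how far the bond changes have come, the transition state is central.

Do the bonds change as one? For the carbon-carbon bond and the hydrogen's new bond, along the path H9-C1 lags behind C8-C5. For the hydrogen's old bond, along the path C9-H9 lags behind C8-C5. As for the two bonds to H9 themselves, the blind forecast that C9-H9 would change before H9-C1 along the path stays open: the calculation does not settle it.

Next, go to the product end and look at the same three bonds again: 99% into the stretch of the path in which the bonds change, the electronic energy at B3LYP-D3(BJ)/def2-SVP in the gas phase stands at 29.7 kcal/mol above the complex of the two partners; H9-C1 is 1.09 Å long (bond order 0.89), C8-C5 is 1.59 Å long (0.91), C9-H9 is 1.86 Å long (0.06).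

That leaves the shape of the path as a whole: the blind forecast that the path would run in one stage holds: the path has a single stage.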